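In `COC(=O)[CH:8]=[N+:7]=[N-:2]` the carbon C8 carries one hydrogen and a methyl ester group and is joined through N7 to the terminal nitrogen N2. In `C[C:1]#[C:6]Br` the triple bond C6-C1 has a bromine atom on C6 and a methyl group on C1. In the step `COC(=O)[CH:8]=[N+:7]=[N-:2].C[C:1]#[C:6]Br>>COC(=O)[C@H:8]1[N:7]=[N:2][C:1](C)=[C:6]1Br` the new bonds C8-C6 and N2-C1 form, so a five-membered ring closes in `COC(=O)[C@H:8]1[N:7]=[N:2][C:1](C)=[C:6]1Br`, where C8 keeps its hydrogen and the ester group and stands next to the bromine-bearing C6. At the saddle point the reacting atoms form a ring of five atoms, and the ester carbonyl group lies s-cis to the reacting C8-N7 double bond.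

The forecaster reasoned that the ester group on C8 spreads out the charge of the diazo unit and should make its carbon end a weaker nucleophile, which would push the barrier up. It reasoned that the triple bond is only a fair reaction partner and that bending it out of line would cost energy. The forecaster thought that bromine polarises the triple bond mildly and that the methyl group changes little. For the reaction energy the forecaster argued that two pi bonds are exchanged for two sigma bonds, which should release much energy. It reasoned that the ring lacks cyclic delocalisation and that the gain should be reduced accordingly.

For every energy that follows, the level is ωB97M-V/def2-TZVP//B3LYP-D3(BJ)/def2-SVP in the gas phase and the energies are given in electronic energy, unless something else is named; a barrier is counted from the separated molecules. For the climb to the saddle point the calculation gives a barrier of 20.9 kcal/mol in electronic energy above the separated molecules at ωB97M-V/def2-TZVP//B3LYP-D3(BJ)/def2-SVP in the gas phase. The blind forecast of 19.0 kcal/mol for the barrier in electronic energy above the separated molecules at ωB97M-V/def2-TZVP//B3LYP-D3(BJ)/def2-SVP in the gas phase came out 1.9 kcal/mol too low, which counts as a hit. Across the ring closure it finds a reaction energy of -51.8 kcal/mol in electronic energy between the separate, relaxed molecules of the two sides at ωB97M-V/def2-TZVP//B3LYP-D3(BJ)/def2-SVP in the gas phase. On this energy balance, the blind forecast of -42.0 kcal/mol for the reaction energy in electronic energy between the separate, relaxed molecules of the two sides at ωB97M-V/def2-TZVP//B3LYP-D3(BJ)/def2-SVP in the gas phase came out 9.8 kcal/mol too high.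

From where else can the count begin? The optimised structures yield a barrier of 26.3 kcal/mol in electronic energy above the complex of the two partners at ωB97M-V/def2-TZVP//B3LYP-D3(BJ)/def2-SVP in the gas phase. With the geometry's own method, counted from the complex of the two partners the barrier in electronic energy at B3LYP-D3(BJ)/def2-SVP in the gas phase is 7.5 kcal/mol higher than counted from the separated molecules. One caution: in a basis of this size each partner borrows the other's basis functions once the two are close, which lowers the complex and the transition state by a few kcal/mol against the separated molecules (basis-set superposition).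

The remaining variable is the method applied to fixed geometries: keeping the structures of the saddle point and of the minima on both sides as B3LYP-D3(BJ)/def2-SVP gave them, the barrier in electronic energy above the separated molecules in the gas phase is 16.3 kcal/mol at B3LYP-D3(BJ)/def2-SVP, 19.1 kcal/mol at B3LYP-D3(BJ)/def2-TZVP, 16.5 kcal/mol at PBE0-D3(BJ)/def2-SVP, 18.8 kcal/mol at PBE0-D3(BJ)/def2-TZVP and 20.9 kcal/mol at ωB97M-V/def2-TZVP. As for the basis set, set against B3LYP-D3(BJ)/def2-SVP, B3LYP-D3(BJ)/def2-TZVP//B3LYP-D3(BJ)/def2-SVP raises the barrier, counted from the separated molecules, by 2.7 kcal/mol, both in electronic energy in the gas phase. With the other functional, set against B3LYP-D3(BJ)/def2-SVP, PBE0-D3(BJ)/def2-SVP//B3LYP-D3(BJ)/def2-SVP moves the barrier, counted from the separated molecules, by 0.2 kcal/mol, which counts as about the same, both in electronic energy in the gas phase. When both are exchanged, set against B3LYP-D3(BJ)/def2-SVP, PBE0-D3(BJ)/def2-TZVP//B3LYP-D3(BJ)/def2-SVP raises the barrier, counted from the separated molecules, by 2.5 kcal/mol, both in electronic energy in the gas phase.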